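`C[c:7]1[n:2][cH:11][cH:8][n:9][n:4]1.C[C:5]([N+](=O)[O-])=[CH2:6]>>C[C@:7]12[N:2]=[CH:11][C@H:8]([N:9]=[N:4]1)[C@@:5](C)([N+](=O)[O-])[CH2:6]2`

`C[c:7]1[n:2][cH:11][cH:8][n:9][n:4]1.C[C:5](C)=[CH2:6]>>C[C@:7]12[N:2]=[CH:11][C@H:8]([N:9]=[N:4]1)[C:5](C)(C)[CH2:6]2`

One class holds both reactions shown: taken from left to right as drawn, either one is a Diels-Alder reaction of an azine with an alkene or allene.

One group separates the two reactions: the nitro member has a nitro group on C5, and the methyl member has a methyl group in that place. In each member the left-hand side is two molecules. One is the six-membered ring with nitrogens at N2, N4 and N9, carbons at C7, C8 and C11, and a methyl group on C7. The other is an alkene, with C5 double-bonded to the methylene end C6. The right-hand side is one molecule, a bicycle with C7 and C8 as its bridgeheads, joined by three bridges of two atoms each: N2-C11, N4-N9 and C6-C5. In both members two bonds form, C7-C6 and C8-C5, and no bond breaks. C6-C5 drops to a single bond. N4-N9 and N2-C11 each rise to a double bond. C7-N4, C7-N2, N9-C8 and C11-C8 each drop to a single bond. On each side the changed group sits on C5, an atom whose bonds change: on the right-hand side C5 carries the new bond C8-C5.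

Reactants and products keep the structures optimised at B3LYP-D3(BJ)/def2-SVP, where their harmonic frequencies are computed as well; a reaction energy is, for both members, the difference between the separate, relaxed molecules of the two sides, left-hand side subtracted from right-hand side; a difference of 1.0 kcal/mol or less is too close to call; above that, the lower reaction energy is the more negative or less positive one; only the kind of energy changes; level and medium stay B3LYP-D3(BJ)/def2-SVP and the gas phase; in the free energies the temperature is 298.15 K and each molecule is an ideal gas at 1 atm; a product that is one molecule has less free motion than the two reactants had, and only the free energy counts that loss of entropy.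

In electronic energy the nitro member shows a reaction energy of -13.9 kcal/mol, the methyl member one of -12.5 kcal/mol: the nitro member is lower in reaction energy by 1.4 kcal/mol.

Taken in free energy, the reaction energy is 4.8 kcal/mol in the nitro member's case and 6.3 kcal/mol in the methyl member's; the nitro member's reaction energy is the lower of the two, by 1.5 kcal/mol.

The methyl member's reaction energy less the nitro member's equals the energy of an exchange on paper, in which the methyl member's reaction runs forwards and the nitro member's backwards.

The shifts from electronic energy to free energy are +18.7 kcal/mol (the nitro member) and +18.8 kcal/mol (the methyl member): the difference goes from +1.4 kcal/mol to +1.5 kcal/mol, a change of 0.1 kcal/mol.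

The count for this class covers 319 pairs built from 277 reactions: a pair's difference changes by a median of 0.6 kcal/mol, against 18.9 kcal/mol for a reaction energy alone, both as sizes; in eight pairs out of ten the change is 1.1 kcal/mol or less; ranking is possible in electronic energy for 233 pairs: in free energy the ranking comes out the same in 213, opposite in none, too close to call in 20; the pairs counted for the class include this pair.

Looking ahead to the next pair of this class, the difference in free energy can be put equal to the one in electronic energy, a rule that is off by 1.1 kcal/mol or less eight times out of ten; the lower member stays the lower in 213 of 233 pairs that can be ranked; for a single reaction energy the median shift is 18.9 kcal/mol: at least twice a difference's 0.6 kcal/mol; what is measured is the change of the kind of energy, not the error of the harmonic treatment.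

The rule, applied to this pair, misses by 0.1 kcal/mol, within the 1.1 kcal/mol allowed; and the nitro member keeps the lower reaction energy from electronic energy to free energy.

How often such an estimate holds was counted on some computed cases of the class; for further cases it may hold less often.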